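Question: follow the ring closure of `C[c:4]1[c:5](O)[cH:2]o[c:8]1O` to `CC1=C(O)[C@H]2O[C@@]12O` along its reaction path, and say where the transition state lies, how high it is, and in how many stages the bonds change.

One bond has to be made and none has to be broken: C8-C2 forms. With its labels the reaction is `C[c:4]1[c:8](O)o[cH:2][c:5]1O>>C[C:4]1=[C:5](O)[C@H:2]2O[C@:8]21O`. In the reactant, C8 and C2 are the two carbon atoms on either side of the ring oxygen of a five-membered ring. C8 carries a hydroxyl group and C2 carries a hydrogen atom. The remaining ring atoms are C4, which bears the methyl group, and C5, which bears the second hydroxyl group. C8 and C2 are both bonded to the ring oxygen already, so the new bond closes a ring of three atoms made of C8, C2 and that oxygen. The same bond closes a ring of four carbon atoms, C8, C4, C5 and C2, and the product is therefore bicyclic, with C8-C2 as the shared edge. The drawn product keeps one double bond in the four-membered ring, between C4 and C5. Three ring bonds have to adjust to this. C8-C4 drops to a single bond. C5-C4 rises to a double bond. C5-C2 drops to a single bond.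

Three things are open. How high is the energy at each point as C8 and C2 come into bonding distance? Where on the way does the transition state lie? Do the four changes run in one stage or in several?

Two conventions come before any number. For the energies, the level is B3LYP-D3(BJ)/def2-SVP in the gas phase and the energies are given in electronic energy, unless something else is named; a barrier is counted from the minimum at the reactant end of the path. For the bonds, by bond order is meant the Wiberg bond order in the IAO basis.

The place to look at throughout is the gap between C8 and C2 across the ring oxygen. Close to the reactant end, the calculation gives that at 4% of the stretch of the path in which the bonds change the electronic energy at B3LYP-D3(BJ)/def2-SVP in the gas phase is 80.6 kcal/mol above the minimum at the reactant end of the path, with C8-C2 at 2.05 Å (bond order 0.18).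

The next thing to ask for is the top of the path. According to the calculation, the transition state comes at 33% of the stretch of the path in which the bonds change. The calculation gives that at 33% of the stretch of the path in which the bonds change the electronic energy at B3LYP-D3(BJ)/def2-SVP in the gas phase is 83.6 kcal/mol above the minimum at the reactant end of the path, with C8-C2 at 1.89 Å (bond order 0.44). As a verdict on its position, judged by how far the bond changes have come, the transition state is early.

How high is this top when it is stated as a barrier? The path's own value is a barrier of 83.6 kcal/mol in electronic energy above the minimum at the reactant end of the path at B3LYP-D3(BJ)/def2-SVP in the gas phase. A single-point energy on the same geometries gives a barrier of 81.0 kcal/mol in electronic energy above the minimum at the reactant end of the path at ωB97M-V/def2-TZVP//B3LYP-D3(BJ)/def2-SVP in the gas phase.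

On the question of stages, the calculation finds that along the path the bonds change in one stage. For the new bond itself, C8-C2 reaches half of its change at 42% of the stretch of the path in which the bonds change.

What remains is the product side of the top, where the same pair of atoms, C8 and C2, is the thing to watch. The calculation gives that at 73% of the stretch of the path in which the bonds change the electronic energy at B3LYP-D3(BJ)/def2-SVP in the gas phase is 75.6 kcal/mol above the minimum at the reactant end of the path, with C8-C2 at 1.64 Å (bond order 0.76).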